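I look at the groups on the reacting atoms in `C[c:1]1[n:8][n:2][cH:5][n:3][n:10]1.C1CC1[C:6]#[CH:11]>>C[C@@:1]12[N:8]=[N:2][C@@H:5]([N:3]=[N:10]1)[C:6](C1CC1)=[CH:11]2`. C1 carries the methyl group. C5 carries a hydrogen. These two carbons are linked through N8 and N2 on one side and through N10 and N3 on the other. On the alkyne, C6 carries the cyclopropyl ring and C11 carries a hydrogen. I read the new connections off the product: the methyl-bearing C1 meets the hydrogen-bearing C11, and the hydrogen-bearing C5 meets the cyclopropyl-bearing C6.

As drawn, from left to right, this step is a Diels-Alder reaction of an azine with an alkyne.

Two bonds form: C1-C11 and C5-C6. In the product as drawn, C11-C6 is a double bond, N8-N2 and N10-N3 are double bonds, and C1-N8 and N3-C5 are single bonds. That settles the structures. Now the open questions. How high is the barrier? How much energy does the whole step release? How far does each number differ from level to level?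

The saddle point and the minima on both sides were optimised at B3LYP-D3(BJ)/def2-SVP. Every other level I use is a single point on those geometries. Here the level is B3LYP-D3(BJ)/def2-SVP in the gas phase, energies are told in electronic energy and a barrier is measured from the separated molecules, save where something else is named.

I begin at the level of the geometries. The calculation finds a 13.0 kcal/mol barrier at B3LYP-D3(BJ)/def2-SVP in the gas phase, in electronic energy, above the separated molecules. For the whole step I have a -40.2 kcal/mol reaction energy at B3LYP-D3(BJ)/def2-SVP in the gas phase, in electronic energy, between the separate, relaxed molecules of the two sides. These two numbers are my reference.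

I take the remaining levels one functional at a time, and one basis set at a time within a functional. What does M06-2X/6-31G(d) give on these structures? The step now has a 13.5 kcal/mol barrier at M06-2X/6-31G(d)//B3LYP-D3(BJ)/def2-SVP in the gas phase, in electronic energy, above the separated molecules. It ends with a -43.0 kcal/mol reaction energy at M06-2X/6-31G(d)//B3LYP-D3(BJ)/def2-SVP in the gas phase, in electronic energy, between the separate, relaxed molecules of the two sides. With B3LYP-D3(BJ)/def2-SVP as the reference, M06-2X/6-31G(d)//B3LYP-D3(BJ)/def2-SVP moves the barrier, counted from the separated molecules, by no more than 0.5 kcal/mol, in electronic energy in the gas phase: the two values count as about the same.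

I keep that functional and change the basis set. What does M06-2X/6-311+G(d,p) give? Here the step has a 14.8 kcal/mol barrier at M06-2X/6-311+G(d,p)//B3LYP-D3(BJ)/def2-SVP in the gas phase, in electronic energy, above the separated molecules. It ends with a -39.5 kcal/mol reaction energy at M06-2X/6-311+G(d,p)//B3LYP-D3(BJ)/def2-SVP in the gas phase, in electronic energy, between the separate, relaxed molecules of the two sides. With B3LYP-D3(BJ)/def2-SVP as the reference, M06-2X/6-311+G(d,p)//B3LYP-D3(BJ)/def2-SVP gives a barrier, counted from the separated molecules, that is 1.8 kcal/mol higher, in electronic energy in the gas phase.

One functional remains. What does ωB97X-D/def2-SVP give? The step has a 16.6 kcal/mol barrier at ωB97X-D/def2-SVP//B3LYP-D3(BJ)/def2-SVP in the gas phase, in electronic energy, above the separated molecules. It ends with a -42.6 kcal/mol reaction energy at ωB97X-D/def2-SVP//B3LYP-D3(BJ)/def2-SVP in the gas phase, in electronic energy, between the separate, relaxed molecules of the two sides. With B3LYP-D3(BJ)/def2-SVP as the reference, ωB97X-D/def2-SVP//B3LYP-D3(BJ)/def2-SVP gives a barrier, counted from the separated molecules, that is 3.6 kcal/mol higher, in electronic energy in the gas phase.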